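Both paths start from the same two molecules, the azide `C=C[N:1]=[N+:6]=[N-:2]` and the alkyne `C[C:9]#[C:8]c1ccccn1`, and both end in a ring of five atoms, three nitrogens and two carbons, with a vinyl group on one ring nitrogen. In the azide, N1 carries the vinyl group, N6 is the middle nitrogen and N2 is the bare outer end. In the alkyne, C9 carries the methyl group and C8 carries the pyridine ring. N6 takes no new bond on either path and ends up as the middle nitrogen of the ring. C8 and C9 stay joined to each other and become the two ring carbons. The two ends of the azide differ, and so do the two ends of the alkyne, so there are two ways to pair them up.

Path 1 is drawn as `C=C[N:1]=[N+:6]=[N-:2].C[C:9]#[C:8]c1ccccn1>>C=C[n:1]1[n:6][n:2][c:8](-c2ccccn2)[c:9]1C`. Here N1-C9 and N2-C8 form, which puts the methyl group on the carbon beside the vinyl-bearing nitrogen and the pyridine ring on the carbon bonded to N2. Path 2 is drawn as `C=C[N:1]=[N+:6]=[N-:2].C[C:9]#[C:8]c1ccccn1>>C=C[n:1]1[n:6][n:2][c:9](C)[c:8]1-c1ccccn1`. Here the pairing is swapped: N1-C8 and N2-C9 form, the pyridine ring sits on the carbon beside the vinyl-bearing nitrogen, and the methyl group sits on the carbon bonded to N2. The two products are isomers, with the same ring and the same three groups on it. Only the placing of the groups differs.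

I will follow each pairing by bond order, and the bond orders are of Wiberg's kind, in the IAO basis, at B3LYP-D3(BJ)/def2-SVP. How far have the new bonds come when each path reaches its transition state? How high is each barrier? Does one new bond run ahead of the other?

Take path 1. At its transition state the reacting atoms form a ring of five atoms. Of the two new bonds, N1-C9 has covered 18% of the way to its product bond order at the transition state of path 1, and N2-C8 has covered 22% of the way to its product bond order. Now the swapped pairing: N1-C8 has covered 21% of the way to its product bond order at the transition state of path 2, and N2-C9 has covered 22% of the way to its product bond order.

With both transition states in view, the height of each barrier comes next. For these heights, unless the sentence names something else, read every energy as electronic energy at ωB97M-V/def2-TZVP on geometries from B3LYP-D3(BJ)/def2-SVP in the gas phase and every barrier as measured from the separated molecules. Set side by side, from path 1 to path 2 the barrier in electronic energy above the separated molecules at ωB97M-V/def2-TZVP//B3LYP-D3(BJ)/def2-SVP in the gas phase goes down by 1.2 kcal/mol, from 21.5 kcal/mol to 20.3 kcal/mol. On that gap, path 2 is favoured over path 1, of the paths computed.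

What sets the two transition states apart? Start with how much bond-making has been done by the time each is reached. The mean share of their change in bond order that the two forming bonds have made at the transition state of path 1, 20%, and that at the transition state of path 2, 21%, are about the same. Where do they stand along the way from the starting molecules to the ring? The transition state is early in both paths. Does either path build one new bond ahead of its partner? At the transition state of path 1, N2-C8 and N1-C9 are about equally far along, and at the transition state of path 2, N2-C9 and N1-C8 are about equally far along. How evenly do the two new bonds grow on each path? The synchronicity at the transition state of path 2, 0.98, is larger than that at the transition state of path 1, 0.91.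

What about the finished rings? The reaction energy in electronic energy between the separate, relaxed molecules of the two sides at ωB97M-V/def2-TZVP//B3LYP-D3(BJ)/def2-SVP in the gas phase on path 2, -71.7 kcal/mol, is higher than that on path 1, -75.6 kcal/mol. Finally, with the method that supplied the geometries, the barrier in electronic energy above the separated molecules at B3LYP-D3(BJ)/def2-SVP in the gas phase on path 2, 13.2 kcal/mol, is lower than that on path 1, 15.1 kcal/mol.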